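Question: how do the two ways of closing a ring between the azide `N#CCN=[N+]=[N-]` and the alkyne `C#CCc1cccc(Cl)c1` compare in barrier?

Start with the groups on the reacting atoms. In `N#CC[N:5]=[N+:9]=[N-:1]` the cyanomethyl group sits on N5, N9 is the central nitrogen, and N1 is the terminal nitrogen, which carries no group. In `Clc1cccc(C[C:8]#[CH:4])c1` the end carbon C4 carries only a hydrogen, while C8 carries the chlorobenzyl group. C4-C8 is drawn as a triple bond in the alkyne and as a ring bond in either product. Each product holds a ring of five atoms, three nitrogens and two carbons, and the two products differ in which carbon is joined to which end of the azide.

That gives the fork. One branch is the substituted carbon at terminal nitrogen path, `N#CC[N:5]=[N+:9]=[N-:1].Clc1cccc(C[C:8]#[CH:4])c1>>N#CC[n:5]1[n:9][n:1][c:8](Cc2cccc(Cl)c2)[cH:4]1`. Its new bonds are N5-C4 and N1-C8, and it leads to `N#CCn1cc(Cc2cccc(Cl)c2)nn1`, where the carbon bearing the hydrogen is joined to the nitrogen bearing the cyanomethyl group. The other branch is the substituted carbon at substituted nitrogen path, `N#CC[N:5]=[N+:9]=[N-:1].Clc1cccc(C[C:8]#[CH:4])c1>>N#CC[n:5]1[n:9][n:1][cH:4][c:8]1Cc1cccc(Cl)c1`. Its new bonds are N5-C8 and N1-C4, and it leads to `N#CCn1nncc1Cc1cccc(Cl)c1`, where the chlorobenzyl group and the cyanomethyl group stand on neighbouring ring atoms.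

The forecaster reasoned that the cyanomethyl group would make the azide the electrophilic partner. It reasoned that the accepting orbital would be largest at N1 and the donating orbital of the alkyne largest at C4. The forecaster argued that this match would favour the second path. The forecaster expected that the two groups on neighbouring atoms would work against that same path. The forecaster thought that C4 would distort more readily than C8. The forecaster judged that these effects would largely cancel. The forecaster expected that the two barriers would come out about the same.

For the energies, the setting, unless another is named: electronic energy, ωB97M-V/def2-TZVP//B3LYP-D3(BJ)/def2-SVP, the gas phase, with a barrier measured from the separated molecules. The blind forecast that the two barriers would come out about the same does not hold: the barrier in electronic energy above the separated molecules at ωB97M-V/def2-TZVP//B3LYP-D3(BJ)/def2-SVP in the gas phase on the substituted carbon at terminal nitrogen path, 19.2 kcal/mol, is higher than that on the substituted carbon at substituted nitrogen path, 16.1 kcal/mol. On the size of the gap, the blind forecast of 0.7 kcal/mol for the gap between the two barriers in electronic energy above the separated molecules at ωB97M-V/def2-TZVP//B3LYP-D3(BJ)/def2-SVP in the gas phase came out 2.4 kcal/mol too small.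

The answer to the question can now be stated. Between the two paths, the barrier in electronic energy above the separated molecules at ωB97M-V/def2-TZVP//B3LYP-D3(BJ)/def2-SVP in the gas phase of the substituted carbon at substituted nitrogen path lies 3.1 kcal/mol below that of the substituted carbon at terminal nitrogen path. The substituted carbon at substituted nitrogen path is favoured over the substituted carbon at terminal nitrogen path, of the paths computed.

The next thing to look at is the transition states themselves. For these, the bond orders are of Wiberg's kind, in the IAO basis, at B3LYP-D3(BJ)/def2-SVP. Take the substituted carbon at terminal nitrogen path. There, N5-C4 stands at 21% of its change in bond order at the transition state of the substituted carbon at terminal nitrogen path, and N1-C8 stands at 22% of its change in bond order. Read as a pair, N1-C8 and N5-C4 are about equally far along at the transition state of the substituted carbon at terminal nitrogen path. This transition state has a synchronicity of 1.00 at the transition state of the substituted carbon at terminal nitrogen path.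

Now take the substituted carbon at substituted nitrogen path, whose reacting atoms form a ring of five atoms at the transition state. Here N5-C8 stands at 19% of its change in bond order at the transition state of the substituted carbon at substituted nitrogen path, and N1-C4 stands at 25% of its change in bond order. This transition state has a synchronicity of 0.87 at the transition state of the substituted carbon at substituted nitrogen path.

Now the two can be set side by side, one question at a time. On overall progress, the mean share of their change in bond order that the two forming bonds have made at the transition state of the substituted carbon at terminal nitrogen path, 22%, and that at the transition state of the substituted carbon at substituted nitrogen path, 22%, are about the same. On the balance between the two forming bonds, the synchronicity at the transition state of the substituted carbon at terminal nitrogen path, 1.00, is larger than that at the transition state of the substituted carbon at substituted nitrogen path, 0.87. On the place along the path, the transition state is early in both paths.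

Two comparisons remain. For the products, the reaction energy in electronic energy between the separate, relaxed molecules of the two sides at ωB97M-V/def2-TZVP//B3LYP-D3(BJ)/def2-SVP in the gas phase on the substituted carbon at terminal nitrogen path, -74.3 kcal/mol, is higher than that on the substituted carbon at substituted nitrogen path, -77.0 kcal/mol. For the barriers at the level of the geometries, the barrier in electronic energy above the separated molecules at B3LYP-D3(BJ)/def2-SVP in the gas phase on the substituted carbon at terminal nitrogen path, 13.5 kcal/mol, is higher than that on the substituted carbon at substituted nitrogen path, 9.3 kcal/mol.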